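The ring in which the bonds change holds five atoms at the saddle point of the reaction `C/[CH:8]=[NH+:6]\[CH-:5]N.C[CH2:4]C>>C[CH2:8][NH:6][CH:5](N)[CH:4](C)C`. A class here gathers steps in which the same bonds change; in this step a carbon-carbon bond forms, a carbon-hydrogen bond forms, a carbon-hydrogen bond breaks and a carbon-nitrogen double bond becomes a single bond; its fellow members are steps that start from two molecules, from a public data set, recomputed here. In the steps of one class the same bonds change and the same ones share an atom; the members have at most 10 non-hydrogen atoms. One molecule is overall neutral and carries two formal charges. Its chain runs from a methyl group through C8, which bears one hydrogen and is double-bonded to N6, to C5. N6 carries the positive charge and one hydrogen; C5, joined to N6 by a single bond, carries the negative charge, one hydrogen and an amino group. The other molecule is propane, and its reacting carbon is the central one, C4, which bears two methyl groups, the hydrogen H4 and one further hydrogen. Two bonds form and one breaks as drawn: the new bond C5-C4 joins the two molecules, C4-H4 breaks, and the former H4 is bound to C8 in the new bond C8-H4. C8-N6 drops to a single bond. The product is an uncharged amine: N6 bears one hydrogen and an ethyl group whose methylene carbon is C8, now holding the former H4, and C5 bears the amino group, one hydrogen and an isopropyl group built on C4. In this class two molecules meet at the saddle point; its barriers here are measured from the separated molecules, at B3LYP-D3(BJ)/def2-SVP, gas phase, on that level's own geometries and harmonic frequencies. To the electronic barrier is added the change in zero-point energy, the energy that a molecule's vibrations keep even at absolute zero. With zero-point energy the barrier of this step reads 26.4 kcal/mol, in electronic energy 28.0 kcal/mol: they differ by the correction, -1.6 kcal/mol. Counted over 64 of the class's steps, the correction has a median of -0.9 kcal/mol; the middle four fifths reach from -1.6 kcal/mol to -0.2 kcal/mol; the step told here lies at the lower end of that range. To estimate a further step of this class, take 0.9 kcal/mol off its electronic barrier and expect to be within 0.7 kcal/mol, as for at least four in five counted steps. Here: 28.0 kcal/mol less 0.9 kcal/mol leaves 27.1 kcal/mol, against 26.4 kcal/mol computed: 0.7 kcal/mol apart, inside the margin.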